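`[H]/N=[C:9](C)\[CH:7]=[C:1](\N)[O:2]C`

Which bonds have to be made and broken among C9, C7, C1 and O2 in `[H]/N=[C:9](C)\[CH:7]=[C:1](\N)[O:2]C>>[H]/N=[C:9](/C)[O:2]C.N[C:1]#[CH:7]`?

The bonds that change in this step: a carbon-oxygen bond forms, a carbon-carbon bond breaks, a carbon-oxygen bond breaks and a carbon-carbon double bond becomes a triple bond; the members of its class, steps that start from one molecule, drawn from a public data set and recomputed here, share this pattern. Of a structure only the changing bonds, and which of them have an atom in common, decide on membership; 10 non-hydrogen atoms is the largest member's size.

What does the starting molecule carry at these atoms? It is one open chain. C9 bears a methyl group and a double bond to a nitrogen with one hydrogen, and a single bond joins it to C7. C7 bears one hydrogen and a double bond to C1. C1 bears an amino group and O2, and O2 bears a methyl group.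

What happens to these atoms? C1-O2 breaks and C9-O2 forms, which moves O2 from C1 to C9. C9-C7 breaks, so the chain parts between these two atoms and one molecule gives two. At the saddle point, C9, C7, C1 and O2 form a ring of four atoms.

What is new in the two products? On C9 now stands a methoxy group, in place of C7, in `[H]/N=C(/C)OC`. C1-C7 rises to a triple bond, in `[CH:7]#[C:1]N`, with the amino group on C1 and one hydrogen on C7.

Measured from the minimum at the reactant end of the path, the two barriers share one level, B3LYP-D3(BJ)/def2-SVP in the gas phase, which also gave geometries and harmonic frequencies; in this class one molecule passes through the saddle point. The energy that vibrations keep at absolute zero, the zero-point energy, differs between starting point and saddle point: that difference is added to the electronic barrier. A correction of -3.7 kcal/mol leads from this step's barrier of 84.8 kcal/mol in electronic energy to 81.1 kcal/mol with zero-point energy. Among 78 steps of this class the correction runs from -4.2 kcal/mol to -2.4 kcal/mol in four cases of five, with -3.4 kcal/mol as its median; the step told here lies inside that range. For a further step of the class: its electronic barrier less 3.4 kcal/mol, margin 1.0 kcal/mol: enough in at least four of five counted steps. Checked on this step itself: 81.4 kcal/mol from the rule, 81.1 kcal/mol from the calculation, a distance of 0.3 kcal/mol, inside the margin.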